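The drawn step `c12ccc(O)cc1oc(-c1[c:9]c(OC[CH:7]=[CH2:4])c(O[C@@H]3O[C@@H]([C@H]([C@@H]([C@H]3O)O)O)CO)cc1)cc2=O>>C1Oc2[c:9]([C@H:7]1[CH2:4])c(ccc2O[C@@H]1O[C@@H]([C@H]([C@H](O)[C@H]1O)O)CO)-c1cc(=O)c2c(o1)cc(O)cc2` demands one new bond, C7-C9, and breaks none. C4-C7, a double bond in the reactant, drops to a single bond in the product. In kind, the step is a closure of a five-membered ring by an aryl radical onto an allyl group. C9 is the ring carbon that carries the radical and bears no hydrogen. Its two ring neighbours carry the allyloxy group and the bicyclic ketone substituent. One ring carbon further along from the allyloxy group, a sugar unit is attached through oxygen. In the allyl group, C7 is the inner alkene carbon, bonded to the methylene group on oxygen, and C4 is the terminal carbon. In the product, C7 is a stereocentre within the new ring, and C4 is a methylene group that carries the radical. Two questions concern the geometry. How close do C7 and C9 come at the transition state, and how long is C4-C7 there? The transition state has C7-C9 of length 2.35 Å at the saddle point and a C4-C7 distance of 1.34 Å in the transition state. The reactant, for comparison, has C4-C7 at 1.32 Å at the reactant end of the path. The product has C7-C9 of length 1.52 Å in the path's last minimum and a C4-C7 distance of 1.48 Å at the product end. What is the barrier, and where does the step finish? Energies come next, and with them the scale is gas-phase electronic energy, from the minimum on the reactant side. The origin of the coordinates and energies is a neural network potential named OrbMol v2. In the calculation, the ring closure has a barrier of 2.1 kcal/mol. The step comes out with a -34.2 kcal/mol reaction energy between the path's two minima. The barrier belongs to a single starting conformer. The potential approximates ωB97M-V with def2-TZVPD.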